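`Fc1cc(F)cc([SiH2:2][CH2:4][C:6]#[N:7])c1`

Silicon, Si2, carries two hydrogens, a phenyl ring with two fluorine atoms, and the methylene carbon C4. C4 is bonded in turn to C6, the carbon of the cyano group, and N7 is the nitrogen at the end of that group. The reaction as drawn is `Fc1cc(F)cc([SiH2:2][CH2:4][C:6]#[N:7])c1>>Fc1cc(F)cc([SiH2:2][N:7]=[C:6]=[CH2:4])c1`. As drawn, from left to right, this step is a 1,3 shift of silicon from carbon to nitrogen in alpha-silyl nitriles.

What changes between the two sides? Si2-N7 forms and Si2-C4 breaks. The fluorinated ring and the two hydrogens stay on silicon. C4-C6 gains double-bond character, and the triple bond C6-N7 of the reactant is a double bond in the product, which ends in a methylene group at C4.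

Where does the saddle point for this shift come from? It and the minima on both sides were optimised at B3LYP-D3(BJ)/def2-SVP in gas phase, and each other level below is a single point on those structures. How high is the barrier, and how far does its number differ from level to level? Unless the sentence names something else, read every energy as electronic energy at B3LYP-D3(BJ)/def2-SVP in the gas phase and every barrier as measured from the reactant at its lowest located minimum.

What does going to another basis set with the same functional do to the barrier? From B3LYP-D3(BJ)/def2-SVP to B3LYP-D3(BJ)/6-31G(d)//B3LYP-D3(BJ)/def2-SVP the barrier, counted from the reactant at its lowest located minimum, falls by 1.2 kcal/mol; both barriers are in electronic energy in the gas phase. With a second basis set, from B3LYP-D3(BJ)/def2-SVP to B3LYP-D3(BJ)/def2-TZVP//B3LYP-D3(BJ)/def2-SVP the barrier, counted from the reactant at its lowest located minimum, falls by 2.8 kcal/mol; both barriers are in electronic energy in the gas phase. Next comes a level with another functional and another basis set at once: from B3LYP-D3(BJ)/def2-SVP to M06-2X/6-311+G(d,p)//B3LYP-D3(BJ)/def2-SVP the barrier, counted from the reactant at its lowest located minimum, falls by 1.6 kcal/mol; both barriers are in electronic energy in the gas phase. The remaining level keeps the basis set and has another functional: from B3LYP-D3(BJ)/def2-SVP to PBE0-D3(BJ)/def2-SVP//B3LYP-D3(BJ)/def2-SVP the barrier, counted from the reactant at its lowest located minimum, falls by 1.6 kcal/mol; both barriers are in electronic energy in the gas phase.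

With the shifts told, how high does the barrier stand at each level? One set of structures, the saddle point and the minima on both sides as optimised at B3LYP-D3(BJ)/def2-SVP, gives a barrier in electronic energy above the reactant at its lowest located minimum in the gas phase of 54.5 kcal/mol at B3LYP-D3(BJ)/def2-SVP, 53.3 kcal/mol at B3LYP-D3(BJ)/6-31G(d), 51.7 kcal/mol at B3LYP-D3(BJ)/def2-TZVP, 52.9 kcal/mol at M06-2X/6-311+G(d,p) and 52.9 kcal/mol at PBE0-D3(BJ)/def2-SVP.

What separates the two minima, `N#CC[SiH2]c1cc(F)cc(F)c1` and `C=C=N[SiH2]c1cc(F)cc(F)c1`? The calculation arrives at an 8.4 kcal/mol reaction energy in electronic energy between the reactant and the product, each at its lowest located minimum at B3LYP-D3(BJ)/def2-SVP in the gas phase. Beside it stand a 10.9 kcal/mol reaction energy in electronic energy between the reactant and the product, each at its lowest located minimum at B3LYP-D3(BJ)/6-31G(d)//B3LYP-D3(BJ)/def2-SVP in the gas phase and a 7.0 kcal/mol reaction energy in electronic energy between the reactant and the product, each at its lowest located minimum at B3LYP-D3(BJ)/def2-TZVP//B3LYP-D3(BJ)/def2-SVP in the gas phase. Two further levels give an 11.1 kcal/mol reaction energy in electronic energy between the reactant and the product, each at its lowest located minimum at M06-2X/6-311+G(d,p)//B3LYP-D3(BJ)/def2-SVP in the gas phase and a 9.3 kcal/mol reaction energy in electronic energy between the reactant and the product, each at its lowest located minimum at PBE0-D3(BJ)/def2-SVP//B3LYP-D3(BJ)/def2-SVP in the gas phase.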